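`C[C@@:5](N)([CH:9]=O)[NH:2][CH:6]=O`

A ring of four atoms, C5, C9, C6 and N2, holds the bond changes at the saddle point of this step: `C[C@@:5](N)([CH:9]=O)[NH:2][CH:6]=O>>[H]/[N:2]=[C:5](/C)N.O=[CH:6][CH:9]=O`. The bonds that change in this step: a carbon-carbon bond forms, a carbon-carbon bond breaks, a carbon-nitrogen bond breaks and a carbon-nitrogen single bond becomes a double bond; the members of its class, steps that start from one molecule, drawn from two public data sets and recomputed here, share this pattern. The sorting looks at the changing bonds and at which of them share an atom, at nothing beyond in the molecule; the members hold up to 10 non-hydrogen atoms. The reactant is one open-chain molecule built on the stereocentre C5, which carries four different groups: a methyl group, an amino group, the aldehyde carbon C9 and the nitrogen N2. C9 bears one hydrogen and a doubly bonded oxygen. N2 is an amide nitrogen: it bears one hydrogen and the formyl carbon C6, which in turn bears one hydrogen and a doubly bonded oxygen. The two carbonyl carbons C9 and C6 stand three bonds apart in the reactant, by way of C5 and N2. In the step, C9-C6 forms between these two carbons, while C5-C9 breaks and N2-C6 breaks. C5-N2 rises to a double bond. The products are two molecules. One is glyoxal, `O=[CH:6][CH:9]=O`, whose only carbon-carbon bond is the new one between C9 and C6. The other is the amidine `[H]/[N:2]=[C:5](/C)N`, in which C5 now bears the methyl group, the amino group and a double bond to N2, and N2 bears one hydrogen. B3LYP-D3(BJ)/def2-SVP, gas phase, for energies, geometries and harmonic frequencies alike; in this class one molecule passes through the saddle point, and both barriers count from the minimum at the reactant end of the path. To the electronic barrier is added the change in zero-point energy, the energy that a molecule's vibrations keep even at absolute zero. A correction of -2.8 kcal/mol leads from this step's barrier of 67.5 kcal/mol in electronic energy to 64.7 kcal/mol with zero-point energy. The class is counted over 151 steps: their median correction is -3.2 kcal/mol, and four in five of them fall between -4.2 kcal/mol and -2.4 kcal/mol; the step told here lies inside that range. A margin of 1.0 kcal/mol around the electronic barrier less 3.2 kcal/mol took in at least four in five of these steps: keep it for a further step. 67.5 kcal/mol less 3.2 kcal/mol leaves 64.3 kcal/mol; computed: 64.7 kcal/mol; the gap, 0.4 kcal/mol, lies inside the margin.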